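The 4-chlorophenyl member: `C/[CH:4]=[CH:10]/OC(F)(F)F.Clc1ccc([C:7](=[O:9])[O:1][OH:6])cc1>>C[C@H:4]1[C@H:10](OC(F)(F)F)[O:6]1.Clc1ccc([C:7]([OH:9])=[O:1])cc1`

The isopropyl member: `C/[CH:4]=[CH:10]/OC(F)(F)F.CC(C)[C:7](=[O:9])[O:1][OH:6]>>C[C@@H:4]1[C@@H:10](OC(F)(F)F)[O:6]1.CC(C)[C:7]([OH:9])=[O:1]`

As drawn, from left to right, either reaction is an epoxidation of an alkene by a peracid (the Prilezhaev reaction).

The alkene is the same in both reactions, and so is the job done on it. That alkene carries a methyl group on C4 and a trifluoromethoxy group on C10, attached through its oxygen, and C4 and C10 are linked by the double bond. Its partner in each case is a peracid: C7 holds the carbonyl oxygen O9 and a single bond to O1, and O1 is tied to O6, which bears the hydrogen H6. O6 is the oxygen that ends up on the alkene. Three bonds form, C4-O6, C10-O6 and H6-O9, and two break, O6-O1 and O6-H6. C4-C10 drops to a single bond, C7-O9 drops to a single bond, and O1-C7 rises to a double bond. One group differs: the group on C7, a chlorine-bearing benzene ring in the 4-chlorophenyl member and a branched three-carbon group in the isopropyl member. C7 neither gains nor loses a neighbour, and it stands next to O1, which loses its bond to O6. C7 and O1 stand between the changed group and O6. The alkene becomes an epoxide, with O6 bridging C4 and C10. An epoxide is a three-membered ring. The peracid becomes the carboxylic acid that still carries the group on C7, with the former H6 on O9 and O1 as the carbonyl oxygen.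

A barrier means, for both members, the height above the separated molecules; gaps of 1.0 kcal/mol or less are left uncalled; electronic energy and the gas phase apply to every barrier here; one set of geometries, from B3LYP-D3(BJ)/def2-SVP, serves both levels.

The 4-chlorophenyl member comes to a barrier of 11.2 kcal/mol at B3LYP-D3(BJ)/def2-SVP, the isopropyl member to one of 12.1 kcal/mol: the two lie 0.9 kcal/mol apart, too close to call.

The barriers at ωB97M-V/def2-TZVP are 22.8 kcal/mol for the 4-chlorophenyl member and 24.5 kcal/mol for the isopropyl member: the 4-chlorophenyl member has the lower barrier, by 1.7 kcal/mol.

With the change of level the 4-chlorophenyl member's barrier moves by +11.6 kcal/mol and the isopropyl member's by +12.4 kcal/mol; the gap between the two, counted as the isopropyl member's barrier less the 4-chlorophenyl member's, changes from +0.9 kcal/mol to +1.7 kcal/mol, by 0.8 kcal/mol.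

Across 474 counted pairs of 397 reactions in this class, a barrier's move has a median size of 11.5 kcal/mol, a gap's move one of 0.7 kcal/mol, and eight of ten gaps move by no more than 1.3 kcal/mol; the order that is called at B3LYP-D3(BJ)/def2-SVP, in 354 pairs, stands at ωB97M-V/def2-TZVP in 334, is turned round in 2 and is too close to call in 18; the class's count takes in this pair too.

Turning to a further pair of the class, the gap at B3LYP-D3(BJ)/def2-SVP stands for the gap at ωB97M-V/def2-TZVP, give or take 1.3 kcal/mol in eight cases of ten; a barrier by itself moves by 11.5 kcal/mol in the median, at least twice as far as a gap (0.7 kcal/mol); the 1.3 kcal/mol comes from the spread of the gaps' moves and says nothing of the error of either level.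

The gap of this pair moves by 0.8 kcal/mol, which lies within the 1.3 kcal/mol that covers eight cases of ten; the order of the two is too close to call at B3LYP-D3(BJ)/def2-SVP and called at ωB97M-V/def2-TZVP, with the 4-chlorophenyl member the lower.

How often such an estimate holds was counted on some computed cases of the class; for further cases it may hold less often.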